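`C[C:5]1(C)[NH:9][CH:2](O)[C:1]1(C)C`

Two methyl groups sit on C5 and two on C1, a hydroxyl group and a hydrogen on C2, and a hydrogen on N9, all in the four-membered ring of the reactant in the step `C[C:5]1(C)[NH:9][CH:2](O)[C:1]1(C)C>>C[C:5](C)=[NH:9].C[C:1](C)=[CH:2]O`. The ring is closed in the order C5, N9, C2, C1, with C1 joined back to C5. As drawn, C5-C1 and C2-N9 break, so the ring comes apart into two molecules. C5 keeps its two methyl groups and stays bonded to N9, and C5-N9 rises to a double bond. C1 keeps its two methyl groups and stays bonded to C2, which retains the hydroxyl group, and C1-C2 rises to a double bond. At the saddle point the reacting atoms form a ring of four atoms.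

The saddle point and the minima on both sides were optimised at B3LYP-D3(BJ)/def2-SVP, and every other level here is a single point on those structures. How high is the barrier at the geometry's own level, and what do the other levels give for it? What separates the two ends of the path? How large is each difference from the geometry's own level?

For the energies that come, unless something else is named, an energy here is an electronic energy at B3LYP-D3(BJ)/def2-SVP in the gas phase, and a barrier is counted from the minimum at the reactant end of the path. For this ring opening, the calculation finds a barrier in electronic energy above the minimum at the reactant end of the path at B3LYP-D3(BJ)/def2-SVP in the gas phase that comes to 74.8 kcal/mol. The single point in the basis set of the geometry gives a barrier in electronic energy above the minimum at the reactant end of the path at B3LYP/def2-SVP//B3LYP-D3(BJ)/def2-SVP in the gas phase that comes to 76.1 kcal/mol. Two single points in another basis set remain, and the first of them yields a barrier in electronic energy above the minimum at the reactant end of the path at M06-2X/def2-TZVP//B3LYP-D3(BJ)/def2-SVP in the gas phase that comes to 80.2 kcal/mol. The second yields a barrier in electronic energy above the minimum at the reactant end of the path at ωB97M-V/def2-TZVP//B3LYP-D3(BJ)/def2-SVP in the gas phase that comes to 80.8 kcal/mol.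

Now the two ends of the path. At the geometry's own level the step has a 9.4 kcal/mol reaction energy in electronic energy between the minima at the two ends of the path at B3LYP-D3(BJ)/def2-SVP in the gas phase. The first single point gives a 6.6 kcal/mol reaction energy in electronic energy between the minima at the two ends of the path at B3LYP/def2-SVP//B3LYP-D3(BJ)/def2-SVP in the gas phase. Next comes an 11.2 kcal/mol reaction energy in electronic energy between the minima at the two ends of the path at M06-2X/def2-TZVP//B3LYP-D3(BJ)/def2-SVP in the gas phase. The last single point gives a 12.8 kcal/mol reaction energy in electronic energy between the minima at the two ends of the path at ωB97M-V/def2-TZVP//B3LYP-D3(BJ)/def2-SVP in the gas phase.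

Each barrier can now be set against the one at the geometry's own level. In electronic energy in the gas phase, the change from B3LYP-D3(BJ)/def2-SVP to B3LYP/def2-SVP//B3LYP-D3(BJ)/def2-SVP raises the barrier, counted from the minimum at the reactant end of the path, by 1.3 kcal/mol. Likewise, in electronic energy in the gas phase, the change from B3LYP-D3(BJ)/def2-SVP to M06-2X/def2-TZVP//B3LYP-D3(BJ)/def2-SVP raises the barrier, counted from the minimum at the reactant end of the path, by 5.4 kcal/mol. Finally, in electronic energy in the gas phase, the change from B3LYP-D3(BJ)/def2-SVP to ωB97M-V/def2-TZVP//B3LYP-D3(BJ)/def2-SVP raises the barrier, counted from the minimum at the reactant end of the path, by 6.0 kcal/mol.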